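Let us begin with what the forecaster had in front of it: the drawn structures, the bonds that change and what was asked, and of the calculation not a single number. We put the same drawing on the board: `n1[c:4](cc(nc1-c1ccncc1)C)[Cl:2].c1c[c:3](ccc1F)[O-:6]>>c1(ccncc1)-c1n[c:4](cc(n1)C)[O:6][c:3]1ccc(F)cc1.[Cl-:2]`

The change drawn is an attack of an anionic nucleophile on a halogen-bearing aromatic carbon.

The substrate carries Cl2 on C4, and the 4-fluorophenoxide carries its formal negative charge on O6, which is bonded to C3. On the product side C4 bears O6, O6 stays on C3, and Cl2 stands as chloride. So C4-O6 forms and C4-Cl2 breaks.

Now we think along with the forecaster. The forecaster reasoned that the two ring nitrogens would take up the negative charge arriving at C4. It reasoned that the phenoxide would be a weak nucleophile with its charge spread over its ring. The oxygen should then have to come close to force charge into the pyrimidine ring. It expected C4-Cl2 to stretch only moderately, because the ring should take up much of the charge before chloride departs. Disturbing the ring should cost energy. The forecaster expected the activated ring and the delocalised charge at the transition state to offset much of that cost.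

Now we turn to the calculation.

Energies and geometries were computed with OrbMol v2, a neural network potential.

For all the energies on this board, barriers start from the partners' complex, as gas-phase free energy (low modes treated after Grimme, at 298 K and 1 atm), if nothing else is said. How high is the saddle point, then? The calculation gives a barrier of 8.8 kcal/mol. The blind forecast of 12.0 kcal/mol for the barrier was 3.2 kcal/mol too high. The step as a whole comes with a -22.8 kcal/mol reaction energy, from the first minimum to the last, the products staying together as one complex. The path was followed from a single initial conformer.

We go on to the bonds, and one definition belongs on the board here: bond orders (Wiberg) and charges stem from GFN2-xTB. Let us look at O6 and its two neighbours at the transition state, where we find C4-O6 with a bond order of 0.38 at the transition state, and beside it C3-O6 with a bond order of 1.23. For the new bond, the product has C4-O6 of length 1.36 Å at the end of the path, and the saddle point shows C4-O6 at 1.89 Å at the saddle point. The forecast of 1.85 Å for C4-O6 turned out 0.04 Å too short.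

Chlorine remains on the board. Its bond to the ring appears with C4-Cl2 with a bond order of 0.90. The reactant has C4-Cl2 at 1.75 Å at the reactant end of the path, and the saddle point shows C4-Cl2 of length 1.78 Å at the transition state. The guess of 2.03 Å for C4-Cl2 lay 0.25 Å too long. The potential aims to copy ωB97M-V with def2-TZVPD. The energy of the saddle point was lowered by three tenths of a kcal/mol, a shift fitted to DFT on steps of this kind.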